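`CCC(=O)[C:8]([CH2:7][O:3][C:1](OC)=[CH2:2])=[CH2:4]`

A methoxy group sits on C1 and an ethyl ketone carbonyl on C8 in the reaction `CCC(=O)[C:8]([CH2:7][O:3][C:1](OC)=[CH2:2])=[CH2:4]>>CCC(=O)[C:8](=[CH2:7])[CH2:4][CH2:2][C:1](OC)=[O:3]`. The step drawn here, read from left to right, is a Claisen-type [3,3]-sigmatropic rearrangement of an allyl vinyl or allyl aryl ether, sulfide or amine. The reactant is an ether in which O3 links two carbons. One is C1, which also bears the methoxy group and is doubly bonded to the methylene carbon C2. The other is the methylene carbon C7, which is attached to C8. C8 is doubly bonded to the methylene carbon C4. The C2-C4 bond forms, joining the two methylene ends, and the O3-C7 bond breaks. C1-O3 rises to a double bond, and C2-C1 drops to a single bond. C7-C8 rises to a double bond, and C8-C4 drops to a single bond. The product is a methyl ester at C1, with a chain through C2 and C4 reaching C8; C8 now bears the new terminal methylene C7 beside the ketone carbonyl. Both barriers count from the reactant at its lowest located minimum, at B3LYP-D3(BJ)/def2-SVP in the gas phase, with geometries and harmonic frequencies of that level; in this class one molecule passes through the saddle point. Vibrations keep half a quantum each even at absolute zero: the zero-point energy; its change on the way to the saddle point goes into the barrier. This step has an electronic barrier of 17.6 kcal/mol; with zero-point energy it stands at 16.7 kcal/mol: a correction of -0.9 kcal/mol. In the 2,211 steps counted for this class the median correction is -1.4 kcal/mol, four in five from -1.8 kcal/mol to -0.9 kcal/mol; this step's correction lies at the upper end of that range. On a further step of the class take 1.4 kcal/mol off the electronic barrier and keep a margin of 0.5 kcal/mol: that held in at least four of five counted steps. What the median correction gives here, 16.2 kcal/mol, misses the computed 16.7 kcal/mol by 0.5 kcal/mol: inside the margin.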